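`O=[N+]([O-])/[CH:1]=[CH:2]/[CH:4]=[CH2:9].FC(F)[CH:3]=[O:6]`

Right, one step at a time. Both reactions share the same aldehyde, `[O:6]=[CH:3]C(F)F`, with the difluoromethyl group on C3 and a double bond between C3 and O6. Both also share a chain of four carbons, C1, C2, C4 and C9, with double bonds at C1-C2 and C4-C9. In each reaction, C1-C3 forms and C9-O6 forms, and the product has a ring of six atoms. I write out the nitro reaction: `O=[N+]([O-])/[CH:1]=[CH:2]/[CH:4]=[CH2:9].FC(F)[CH:3]=[O:6]>>O=[N+]([O-])[C@@H:1]1[CH:2]=[CH:4][CH2:9][O:6][C@@H:3]1C(F)F`. Beside it goes the hydrogen reaction: `[CH2:1]=[CH:2][CH:4]=[CH2:9].FC(F)[CH:3]=[O:6]>>FC(F)[C@@H:3]1[CH2:1][CH:2]=[CH:4][CH2:9][O:6]1`.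

One thing differs. The nitro member starts from the diene `[CH2:9]=[CH:4]/[CH:2]=[CH:1]/[N+](=O)[O-]`, with a nitro group on C1. The hydrogen member starts from the diene `[CH2:1]=[CH:2][CH:4]=[CH2:9]`, with a hydrogen in that place. C1 gains a bond in this step. The change sits directly on a reacting atom. C9, at the other end of the chain, is three bonds away from it.

Three questions now. What does the group do to the barrier? How do the two new bonds stand at the transition state? What happens to the charge on C1?

I fix my terms for the energies. Energies are given in electronic energy at ωB97M-V/def2-TZVP//B3LYP-D3(BJ)/def2-SVP in the gas phase and a barrier is counted from the separated molecules, unless something else is named. Now the barrier itself. Going from the hydrogen member to the nitro member raises the barrier in electronic energy above the separated molecules at ωB97M-V/def2-TZVP//B3LYP-D3(BJ)/def2-SVP in the gas phase by 1.6 kcal/mol, from 19.5 kcal/mol to 21.1 kcal/mol.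

On to the transition states. The nitro member's is endo, with the reacting atoms in a ring of six atoms. The hydrogen member's is endo too, with a ring of six atoms again. I fix my terms for the electrons as well. Charges are IAO charges and bond orders are Wiberg bond orders in the IAO basis, at B3LYP-D3(BJ)/def2-SVP.

The group sits on C1. The next bond to ask about is C1-C3. Then I go to the other new bond, C9-O6, and to the atoms C3 and O6 of the aldehyde. How far has each bond come, and what charge do those two atoms carry? The two members are about the same in the share of its change in bond order that C1-C3 has made, the share of its change in bond order that C9-O6 has made, the charge on C3 and the charge on O6, all at the transition state.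

Now C1 itself, the atom that carries the change. The charge on C1 at the transition state of the hydrogen member, -0.28 e, is more negative than that at the transition state of the nitro member, -0.12 e. I look along the chain to its other end. There the calculation has C9 with a charge of -0.13 e at the transition state of the hydrogen member and C9 with a charge of -0.11 e at the transition state of the nitro member.

Where does each step end? The drawn products agree in their ring. C2-C4 rises to a double bond, and C1-C2, C4-C9 and C3-O6 each drop to a single bond. I compare the two ends of the path. The reaction energy in electronic energy between the separate, relaxed molecules of the two sides at ωB97M-V/def2-TZVP//B3LYP-D3(BJ)/def2-SVP in the gas phase for the hydrogen member, -33.9 kcal/mol, is lower than that for the nitro member, -31.2 kcal/mol.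

And the same pair of barriers from the geometry calculation? The barrier in electronic energy above the separated molecules at B3LYP-D3(BJ)/def2-SVP in the gas phase for the hydrogen member, 13.8 kcal/mol, and that for the nitro member, 14.2 kcal/mol, are about the same.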